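For the step `COC(=O)[c:6]1[cH:5][cH:7]o[cH:4]1.FC(F)C[CH:2]=[O:8]>>COC(=O)[C:6]1=[CH:5][C@H:7]2O[C@@H:4]1[C@@H:2](CC(F)F)[O:8]2`, how high is the barrier at each of six levels of theory, and what does each level do to it?

C4-C2 forms and C7-O8 forms, and these are the two new bonds of the drawing. C4 and C7 are the two ring carbons bonded to the ring oxygen of the reactant, C6 bears the ester group, and C2 is the aldehyde carbon, which carries the chain with the two fluorine atoms. C2-O8 drops to a single bond. In the old ring, C4-C6 drops to a single bond, C5-C7 drops to a single bond, and C6-C5 rises to a double bond. C7 is joined to the ring oxygen and to O8, so in the product this carbon carries two oxygen atoms. The step drawn here, read from left to right, is a hetero-Diels-Alder reaction of a diene with a heterodienophile.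

At the saddle point the reacting atoms form a ring of six atoms, and the shape is endo. The saddle point and the minima on both sides were optimised at B3LYP-D3(BJ)/def2-SVP, and each other level here is a single point on those geometries. What does each of the other levels do to the barrier? What height and what reaction energy does each level give? Here the level is B3LYP-D3(BJ)/def2-SVP in the gas phase, energies are told in electronic energy and a barrier is measured from the separated molecules, save where something else is named.

The shifts come ahead of the barriers, one functional after another. To begin, with B3LYP-D3(BJ)/def2-SVP as the reference, B3LYP/6-31G(d)//B3LYP-D3(BJ)/def2-SVP gives a barrier, counted from the separated molecules, that is 7.4 kcal/mol higher, in electronic energy in the gas phase. Keeping to the same family of names, with B3LYP-D3(BJ)/def2-SVP as the reference, B3LYP-D3(BJ)/def2-TZVP//B3LYP-D3(BJ)/def2-SVP gives a barrier, counted from the separated molecules, that is 5.9 kcal/mol higher, in electronic energy in the gas phase. Turning to another functional, from B3LYP-D3(BJ)/def2-SVP to M06-2X/6-31G(d)//B3LYP-D3(BJ)/def2-SVP the barrier, counted from the separated molecules, moves by 0.0 kcal/mol: the two values count as about the same; both barriers are in electronic energy in the gas phase. The next name in line brings a further functional: with B3LYP-D3(BJ)/def2-SVP as the reference, PBE0-D3(BJ)/def2-SVP//B3LYP-D3(BJ)/def2-SVP gives a barrier, counted from the separated molecules, that is 3.1 kcal/mol lower, in electronic energy in the gas phase. For the remaining level, with B3LYP-D3(BJ)/def2-SVP as the reference, ωB97X-D/6-311+G(d,p)//B3LYP-D3(BJ)/def2-SVP gives a barrier, counted from the separated molecules, that is 4.7 kcal/mol higher, in electronic energy in the gas phase.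

Now the heights themselves, in the same order of levels. With the saddle point and the minima on both sides kept as optimised at B3LYP-D3(BJ)/def2-SVP, the barrier in electronic energy above the separated molecules in the gas phase comes to 20.1 kcal/mol at B3LYP-D3(BJ)/def2-SVP, 27.5 kcal/mol at B3LYP/6-31G(d), 26.0 kcal/mol at B3LYP-D3(BJ)/def2-TZVP, 20.1 kcal/mol at M06-2X/6-31G(d), 17.0 kcal/mol at PBE0-D3(BJ)/def2-SVP and 24.8 kcal/mol at ωB97X-D/6-311+G(d,p).

The two ends of the step remain, taken in that order again. The calculation opens this series with a reaction energy that comes to 2.7 kcal/mol between the separate, relaxed molecules of the two sides, in electronic energy at B3LYP-D3(BJ)/def2-SVP in the gas phase. Next stands a reaction energy that comes to 8.1 kcal/mol between the separate, relaxed molecules of the two sides, in electronic energy at B3LYP/6-31G(d)//B3LYP-D3(BJ)/def2-SVP in the gas phase. Then comes a reaction energy that comes to 7.4 kcal/mol between the separate, relaxed molecules of the two sides, in electronic energy at B3LYP-D3(BJ)/def2-TZVP//B3LYP-D3(BJ)/def2-SVP in the gas phase. The series goes on with a reaction energy that comes to -3.7 kcal/mol between the separate, relaxed molecules of the two sides, in electronic energy at M06-2X/6-31G(d)//B3LYP-D3(BJ)/def2-SVP in the gas phase. After that stands a reaction energy that comes to -4.7 kcal/mol between the separate, relaxed molecules of the two sides, in electronic energy at PBE0-D3(BJ)/def2-SVP//B3LYP-D3(BJ)/def2-SVP in the gas phase. The series closes with a reaction energy that comes to 1.0 kcal/mol between the separate, relaxed molecules of the two sides, in electronic energy at ωB97X-D/6-311+G(d,p)//B3LYP-D3(BJ)/def2-SVP in the gas phase.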